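What can be said about this barrier before anything is computed for this molecule? Start with the drawings and see what they give.

The reactant is `C1[C@H]2N1CC21CC1`, with labels `C1CC12C[N:5]1[C@@H]2[CH2:3]1`. N5 is a ring nitrogen with three bonds to carbon and a free pair. C3 is the methylene carbon of the three-membered ring that also holds N5 and the stereocentre. N5 also sits in a four-membered ring, and that ring is joined through one spiro carbon to a cyclopropane. H3 is one of the two hydrogens on C3.

The product is `[CH-]1[C@H]2[NH+]1CC21CC1`, with labels `C1CC12C[NH+:5]1[C@@H]2[CH-:3]1`. The carbon skeleton is as drawn in the reactant. The former H3 now sits on N5, which carries a formal plus, and C3 keeps one hydrogen and carries a formal minus. Two bonds change: C3-H3 breaks and N5-H3 forms. C3 and N5 are direct neighbours, so the hydrogen moves from one atom to the next one, and the reacting atoms C3, H3 and N5 form a ring of three atoms at the transition state.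

With no calculation on this molecule, the one thing to lean on is a set of reactions with the same bond changes. By what are they grouped, and how many are counted?

The class is defined by the bonds that form and break (N5-H3 forms, and C3-H3 breaks), by one reactant molecule and by the data set of Grambow, Pattanaik and Green, computed anew at B3LYP-D3(BJ)/def2-SVP; nothing else is shared by rule. The numbers of the class are counted over 52 of the reactions of this class from the data set of Grambow, Pattanaik and Green that we have computed anew, drawn by lot, each with a path of our own that joins its two ends.

Convention for my notes: energies are given in electronic energy at ωB97M-V/def2-TZVP//B3LYP-D3(BJ)/def2-SVP in the gas phase, unless something else is named, and a barrier is counted from the minimum at the reactant end of the path.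

How high do these barriers lie? The collected calculations show a median barrier of the class of 75.6 kcal/mol in electronic energy above the minimum at the reactant end of the path. That is a median over the set; it is not this reaction's barrier.

What does that say for the present case? Here the class card's estimate of 75.8 kcal/mol for the barrier in electronic energy above the minimum at the reactant end of the path at ωB97M-V/def2-TZVP//B3LYP-D3(BJ)/def2-SVP in the gas phase, made without this reaction, came out 10.5 kcal/mol too high. How good is such an estimate across the set? The leave-one-out test returns a mean absolute error of 8.9 kcal/mol for the card's own estimate of the barrier in electronic energy (the median of the other members), each member left out in turn. In the same test, for 10% of the members the left-out estimate lies within two kcal/mol of the calculated barrier.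

Now the molecule's own energies. The path for this hydrogen shift has a barrier of 65.3 kcal/mol in electronic energy above the minimum at the reactant end of the path at ωB97M-V/def2-TZVP//B3LYP-D3(BJ)/def2-SVP in the gas phase. The charge-separated product comes with a reaction energy of 47.8 kcal/mol in electronic energy between the minima at the two ends of the path at ωB97M-V/def2-TZVP//B3LYP-D3(BJ)/def2-SVP in the gas phase. Where along the path does the saddle point sit? By the calculation, the transition state is late.

Lengths to finish. How is the moving hydrogen held at the saddle points of the set? For the forming bond the set spans a 10th-percentile N5-H3 length of 1.12 Å at the transition states of the class, a median N5-H3 length of 1.18 Å and a 90th-percentile N5-H3 length of 1.25 Å. For the breaking bond I have a 90th-percentile C3-H3 length of 1.57 Å.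

Applied to this reaction, the class card's estimate of 1.18 Å for N5-H3 at the transition state, made without this reaction, came out 0.02 Å too long. For the other bond, the class card's estimate of 1.39 Å for C3-H3 at the transition state, made without this reaction, came out 0.02 Å too short. The optimised saddle point of this reaction itself has 1.16 Å for N5-H3 and 1.41 Å for C3-H3 at the transition state.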